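`CCC[C@@H:5]1[CH2:3][CH2:2][C:8]1=O`

Two bonds have to break, C2-C3 and C5-C8, and no bond forms between atoms that were apart. C2-C8 rises to a double bond, and C3-C5 rises to a double bond. Drawn out, the reactant `CCC[C@@H:5]1[CH2:3][CH2:2][C:8]1=O` is a four-membered ring of C2, C3, C5 and C8, with the carbonyl oxygen on C8 and a propyl chain on C5. The two breaking bonds are opposite sides of that ring. Cut both and two pieces fall out: C3 and C5 become the alkene `C=CCCC`, still carrying the propyl chain, and C2 and C8 become the ketene `C=C=O`, still carrying the oxygen. One molecule in, two out.

The saddle point and the minima on both sides were optimised at B3LYP-D3(BJ)/def2-SVP, and each other level here is a single point on those geometries. Open questions for these notes: which way does each other level shift the barrier, and by how much? How high is the barrier at each level? And what does the reaction energy come to?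

Ground rule for everything below: energies are given in electronic energy at B3LYP-D3(BJ)/def2-SVP in the gas phase, unless something else is named, and a barrier is counted from the reactant at its lowest located minimum.

Shifts come before barriers, one level at a time. Begin with the level whose name starts the same way as the geometry's own. Going from B3LYP-D3(BJ)/def2-SVP to B3LYP/6-31G(d)//B3LYP-D3(BJ)/def2-SVP, in electronic energy in the gas phase, moves the barrier, counted from the reactant at its lowest located minimum, by 0.5 kcal/mol, which counts as about the same. The next level keeps the basis set and changes the density functional. Going from B3LYP-D3(BJ)/def2-SVP to PBE0-D3(BJ)/def2-SVP//B3LYP-D3(BJ)/def2-SVP, in electronic energy in the gas phase, raises the barrier, counted from the reactant at its lowest located minimum, by 5.5 kcal/mol. Then come two levels that share one functional and differ in basis set. Going from B3LYP-D3(BJ)/def2-SVP to ωB97X-D/6-311+G(d,p)//B3LYP-D3(BJ)/def2-SVP, in electronic energy in the gas phase, raises the barrier, counted from the reactant at its lowest located minimum, by 4.0 kcal/mol. For its partner, going from B3LYP-D3(BJ)/def2-SVP to ωB97X-D/def2-TZVP//B3LYP-D3(BJ)/def2-SVP, in electronic energy in the gas phase, raises the barrier, counted from the reactant at its lowest located minimum, by 3.9 kcal/mol.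

With the shifts noted down, how high does the saddle point stand at each level? Keeping the structures of the saddle point and of the minima on both sides as B3LYP-D3(BJ)/def2-SVP gave them, the barrier in electronic energy above the reactant at its lowest located minimum in the gas phase is 53.4 kcal/mol at B3LYP-D3(BJ)/def2-SVP, 53.9 kcal/mol at B3LYP/6-31G(d), 54.5 kcal/mol at B3LYP/def2-SVP, 58.9 kcal/mol at PBE0-D3(BJ)/def2-SVP, 57.5 kcal/mol at ωB97X-D/6-311+G(d,p) and 57.4 kcal/mol at ωB97X-D/def2-TZVP.

Now the other end of the step: the reactant on one side, the alkene and the ketene as separate molecules on the other. What is the energy of that change at each level? Start with a reaction energy in electronic energy between the separate, relaxed molecules of the two sides at B3LYP-D3(BJ)/def2-SVP in the gas phase that comes to 28.0 kcal/mol. Then comes a reaction energy in electronic energy between the separate, relaxed molecules of the two sides at B3LYP/6-31G(d)//B3LYP-D3(BJ)/def2-SVP in the gas phase that comes to 25.2 kcal/mol. Beside it stands a reaction energy in electronic energy between the separate, relaxed molecules of the two sides at B3LYP/def2-SVP//B3LYP-D3(BJ)/def2-SVP in the gas phase that comes to 23.7 kcal/mol. The next entry is a reaction energy in electronic energy between the separate, relaxed molecules of the two sides at PBE0-D3(BJ)/def2-SVP//B3LYP-D3(BJ)/def2-SVP in the gas phase that comes to 36.7 kcal/mol. The closing pair is a reaction energy in electronic energy between the separate, relaxed molecules of the two sides at ωB97X-D/6-311+G(d,p)//B3LYP-D3(BJ)/def2-SVP in the gas phase that comes to 29.1 kcal/mol and a reaction energy in electronic energy between the separate, relaxed molecules of the two sides at ωB97X-D/def2-TZVP//B3LYP-D3(BJ)/def2-SVP in the gas phase that comes to 27.7 kcal/mol.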